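Two bonds have to be made in `CC(=O)[N-:9]/[N+:5](C)=[N:3]/C.COC[CH:1]=[CH2:6]>>COC[C@H:1]1[N:3](C)[N:5](C)[N:9](C(C)=O)[CH2:6]1`: N3-C1 and N9-C6. As drawn, from left to right, this step is a 1,3-dipolar cycloaddition of an azimine to an alkene. The azimine is an open chain of three nitrogen atoms. N3 carries a methyl group and is doubly bonded to N5; N5 carries a second methyl group and a formal positive charge; N9, at the other end of the chain, carries an acetyl group and a formal negative charge. The alkene is terminal: C6 is its methylene end, and C1 holds one hydrogen and the methoxymethyl group. The new bond N3-C1 joins the methyl-bearing end of the chain to the substituted alkene carbon, and the new bond N9-C6 joins the acetyl-bearing end to the methylene carbon. No bond of either reactant breaks outright. N3-N5 drops to a single bond, and C1-C6 drops to a single bond. The product is a five-membered ring of three nitrogen atoms and two carbon atoms, and it bears no formal charges. C1 is a stereocentre of the product, which is drawn as one enantiomer. A reaction energy is the difference between the separate, relaxed molecules of the two sides; the geometries come from B3LYP-D3(BJ)/def2-SVP and stay the same at both levels; the comparison is of electronic energies in the gas phase. For this step the calculation gives a reaction energy of -37.9 kcal/mol at B3LYP/def2-SVP and of -47.5 kcal/mol at B3LYP-D3(BJ)/def2-SVP; that is a shift of -9.6 kcal/mol. In this class, with 232 steps counted, the median shift is -9.4 kcal/mol, with eight of ten between -10.9 kcal/mol and -7.8 kcal/mol; this step, one of those counted, lies inside that span. As to a further step of the class, the estimate of the reaction energy at B3LYP-D3(BJ)/def2-SVP is the value at B3LYP/def2-SVP less 9.4 kcal/mol, give or take 1.6 kcal/mol, that span's farthest reach from its median; it is the shift's spread that the margin measures: how near either level comes to the true value is another matter. This step by the rule: -37.9 kcal/mol less 9.4 kcal/mol comes to -47.3 kcal/mol; the value computed at B3LYP-D3(BJ)/def2-SVP is -47.5 kcal/mol, a gap of 0.2 kcal/mol, inside the margin.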